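Start with what is drawn. In `C/[C:6](O)=[C:7](/C)[C@H:3](N)[OH:8]` the carbon C3 carries an amino group, a hydrogen and the hydroxyl oxygen O8. C3 is joined to C7, which bears a methyl group and is doubly bonded to C6. C6 in turn carries a methyl group and a hydroxyl group of its own. In the product `C[C:6](O)([OH:8])/[C:7](C)=[CH:3]/N` the oxygen O8 sits on C6, which now holds two hydroxyl groups, and C3 keeps only its amino group and its hydrogen. The bookkeeping is short. C3-O8 breaks. C6-O8 forms. C6-C7 drops to a single bond, and C3-C7 rises to a double bond. The reacting atoms C3, C7, C6 and O8 form a ring of four atoms at the transition state, so the hydroxyl group is handed across the three-carbon unit within one molecule.

What would one expect from these structures alone? The forecaster reasoned that a symmetric shift of an oxygen group across three carbons would be very costly. It reasoned that the substituents should pull the process toward loss of hydroxide from C3. The cation left behind should be supported by the nitrogen lone pair on C3, and the forecaster thought that the hydroxyl oxygen on C6 would help through the three-carbon unit. The forecaster concluded that the old carbon-oxygen bond could stretch before the new one develops, through one saddle point. It expected the gap between the two events to be wide enough to count as two stages. The forecaster judged that neither end would be strongly better in energy, so the saddle point should sit midway. It expected the help from nitrogen and oxygen to bring the barrier down to a moderate value.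

Now to the computed path, with two conventions set down at the outset: bond orders are Wiberg bond orders in the IAO basis and charges are IAO charges, and the level is B3LYP-D3(BJ)/def2-SVP in the gas phase and the energies are given in electronic energy, unless something else is named; a barrier is counted from the minimum at the reactant end of the path.

The place to look on the way up is O8 and its distance to each of its two carbon partners. 25% into the stretch of the path in which the bonds change, the electronic energy at B3LYP-D3(BJ)/def2-SVP in the gas phase stands at 38.0 kcal/mol above the minimum at the reactant end of the path; C6-O8 is 2.40 Å long (bond order 0.08), C3-O8 is 1.91 Å long (0.58).

The next question is how high the top of the path stands. The climb comes out as a barrier of 48.0 kcal/mol in electronic energy above the minimum at the reactant end of the path at B3LYP-D3(BJ)/def2-SVP in the gas phase. A single-point check on the same geometries gives a barrier of 47.6 kcal/mol in electronic energy above the minimum at the reactant end of the path at ωB97M-V/def2-TZVP//B3LYP-D3(BJ)/def2-SVP in the gas phase. On the height, the blind forecast of 30.0 kcal/mol for the barrier in electronic energy above the minimum at the reactant end of the path at B3LYP-D3(BJ)/def2-SVP in the gas phase lies 18.0 kcal/mol under the calculated value.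

Where on the path does that top lie? The blind forecast that the transition state would be central holds: judged by how far the bond changes have come, the transition state is central.

Which of the two bonds to O8 moves when? As for the sequence, the forecast that C3-O8 would change before C6-O8 along the path holds: along the path C6-O8 lags behind C3-O8.

Does that gap split the path into separate parts? The forecast that the path would run in two stages does not hold: the path has a single stage.

What remains is the far end, where O8 should be checked against C6 and C3 once again. 100% into the stretch of the path in which the bonds change, the electronic energy at B3LYP-D3(BJ)/def2-SVP in the gas phase stands at 10.5 kcal/mol above the minimum at the reactant end of the path; C6-O8 is 1.50 Å long (bond order 0.87), C3-O8 is 2.50 Å long (0.03).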